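Question: which bonds does each of the four possible additions of these two molecules make, and how do the four paths compare at their transition states?

In `C1CC1[N+:4](=[CH2:5])[O-:7]` the carbon end C5 carries two hydrogens and no other group, the central nitrogen N4 carries the cyclopropyl group and a positive formal charge, and the oxygen O7 carries the negative formal charge. In `C/[CH:2]=[CH:6]/[N+](=O)[O-]` the double bond joins C2, which bears the methyl group, to C6, which bears the nitro group. Each end of the three-atom unit C5, N4, O7 must bond to one alkene carbon, and the reacting atoms form a ring of five atoms at every transition state.

Two pairings are open. In one, C5-C2 and O7-C6 form, and the nitro-bearing carbon ends up at oxygen: `C1CC1[N+:4](=[CH2:5])[O-:7].C/[CH:2]=[CH:6]/[N+](=O)[O-]>>C[C@H:2]1[CH2:5][N:4](C2CC2)[O:7][C@@H:6]1[N+](=O)[O-]`. In the other, C5-C6 and O7-C2 form, and the nitro-bearing carbon ends up at carbon: `C1CC1[N+:4](=[CH2:5])[O-:7].C/[CH:2]=[CH:6]/[N+](=O)[O-]>>C[C@H:2]1[O:7][N:4](C2CC2)[CH2:5][C@@H:6]1[N+](=O)[O-]`. Either way two bonds form, C5-N4 drops to a single bond, and C2-C6 drops to a single bond. Each pairing comes in two forms, exo and endo, named by the nitro group. That gives the exo nitro-bearing carbon at oxygen path, the exo nitro-bearing carbon at carbon path, the endo nitro-bearing carbon at oxygen path and the endo nitro-bearing carbon at carbon path. Both paths with the nitro-bearing carbon at carbon share the drawn product `C[C@H]1ON(C2CC2)C[C@@H]1[N+](=O)[O-]`, while the exo and endo paths with that carbon at oxygen lead to `C[C@H]1CN(C2CC2)O[C@@H]1[N+](=O)[O-]` and `C[C@@H]1CN(C2CC2)O[C@H]1[N+](=O)[O-]`. These last two are mirror images, and each path gives both enantiomers of its product.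

The forecaster reasoned that the large orbital lobes on O7 and C2 would pair up. The forecaster mistook C6 for the electrophilic end, which in this nitroalkene is C2, and argued that C6 would receive the carbon C5. The forecaster judged that both paths with the nitro-bearing carbon at oxygen would lie above both paths with that carbon at carbon. Within each pairing the forecaster expected that endo would be preferred because the nitro oxygens would sit near the positively polarised nitrogen. The forecaster expected that the barriers would rise from the endo nitro-bearing carbon at carbon path through the exo nitro-bearing carbon at carbon path and the endo nitro-bearing carbon at oxygen path to the exo nitro-bearing carbon at oxygen path.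

Unless the sentence names something else, read every energy as electronic energy at ωB97M-V/def2-TZVP on geometries from B3LYP-D3(BJ)/def2-SVP in the gas phase and every barrier as measured from the separated molecules. The blind forecast that the barriers would rise in the order the endo nitro-bearing carbon at carbon path, the exo nitro-bearing carbon at carbon path, the endo nitro-bearing carbon at oxygen path and the exo nitro-bearing carbon at oxygen path does not hold: in rising order of the barrier in electronic energy above the separated molecules at ωB97M-V/def2-TZVP//B3LYP-D3(BJ)/def2-SVP in the gas phase: the endo nitro-bearing carbon at carbon path, 5.9 kcal/mol; the exo nitro-bearing carbon at carbon path, 9.6 kcal/mol, and the exo nitro-bearing carbon at oxygen path, 9.7 kcal/mol, about the same; the endo nitro-bearing carbon at oxygen path, 10.8 kcal/mol.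

The transition states come next. The bond orders are of Wiberg's kind, in the IAO basis, at B3LYP-D3(BJ)/def2-SVP.

Start with the exo form of the pairing that closes C5-C2 and O7-C6. C5-C2 stands at 51% of its change in bond order at the transition state of the exo nitro-bearing carbon at oxygen path, and O7-C6 stands at 23% of its change in bond order. The two forming bonds have made 37% of their change in bond order on average, and the transition state of the exo nitro-bearing carbon at oxygen path is early.

The exo form of the other pairing closes C5-C6 and O7-C2. C5-C6 stands at 34% of its change in bond order at the transition state of the exo nitro-bearing carbon at carbon path, and O7-C2 stands at 48% of its change in bond order. The two forming bonds have made 41% of their change in bond order on average, and the transition state of the exo nitro-bearing carbon at carbon path is central.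

The endo form closes the same bonds as its exo partner in each pairing, and C5-C2 and O7-C6 are the ones to look at now. C5-C2 stands at 52% of its change in bond order at the transition state of the endo nitro-bearing carbon at oxygen path, and O7-C6 stands at 23% of its change in bond order. The two forming bonds have made 38% of their change in bond order on average, and the transition state of the endo nitro-bearing carbon at oxygen path is early.

The remaining path closes C5-C6 and O7-C2. C5-C6 stands at 38% of its change in bond order at the transition state of the endo nitro-bearing carbon at carbon path, and O7-C2 stands at 46% of its change in bond order. The two forming bonds have made 42% of their change in bond order on average, and the transition state of the endo nitro-bearing carbon at carbon path is central.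

Now the verdict between the two paths that share their drawn product. The endo nitro-bearing carbon at carbon path is favoured over the exo nitro-bearing carbon at carbon path, of the paths computed, and the barrier in electronic energy above the separated molecules at ωB97M-V/def2-TZVP//B3LYP-D3(BJ)/def2-SVP in the gas phase of the endo nitro-bearing carbon at carbon path lies 3.7 kcal/mol below that of the exo nitro-bearing carbon at carbon path. Across the pairings, the barrier in electronic energy above the separated molecules at ωB97M-V/def2-TZVP//B3LYP-D3(BJ)/def2-SVP in the gas phase of the endo nitro-bearing carbon at carbon path lies 3.8 kcal/mol below that of the exo nitro-bearing carbon at oxygen path, and the barrier in electronic energy above the separated molecules at ωB97M-V/def2-TZVP//B3LYP-D3(BJ)/def2-SVP in the gas phase of the endo nitro-bearing carbon at carbon path lies 4.9 kcal/mol below that of the endo nitro-bearing carbon at oxygen path.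

How evenly do the two forming bonds advance at each transition state? In rising order of the synchronicity at the transition state: the endo nitro-bearing carbon at oxygen path, 0.61, and the exo nitro-bearing carbon at oxygen path, 0.63, about the same; the exo nitro-bearing carbon at carbon path, 0.83; the endo nitro-bearing carbon at carbon path, 0.90.

Which bond runs in front in the pairing with the nitro-bearing carbon at oxygen? At the transition state of the exo nitro-bearing carbon at oxygen path, C5-C2 is further along than O7-C6, and at the transition state of the endo nitro-bearing carbon at oxygen path, O7-C6 is less advanced than C5-C2.

Finally, for the whole reaction, in rising order of the reaction energy in electronic energy between the separate, relaxed molecules of the two sides at ωB97M-V/def2-TZVP//B3LYP-D3(BJ)/def2-SVP in the gas phase: the endo nitro-bearing carbon at oxygen path, -37.6 kcal/mol, and the exo nitro-bearing carbon at oxygen path, -37.6 kcal/mol, and the endo nitro-bearing carbon at carbon path, -36.7 kcal/mol, and the exo nitro-bearing carbon at carbon path, -36.7 kcal/mol, about the same.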